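Student: How close can one come to the barrier and the transition-state geometry of this addition from the drawn structures alone?

Let us start with what the forecaster had to work from. It saw the two reactants and the product as drawn, the list of bonds that change, and the level of theory and medium that were asked about. It saw no energy, no length and no bond order from the calculation. The reaction is `N[O:6][CH3:8].O[C:2]#[CH:3]>>N[O:6]/[C:2](O)=[CH:3]\[CH3:8]`, and partner A is `[CH3:8][O:6]N`, which bears O6 and C8, and partner B is `[CH:3]#[C:2]O`, which bears C2 and C3. Reading the drawing, C8-O6 breaks, C8-C3 forms and O6-C2 forms, while the triple bond C2-C3 drops to a double bond. C2 is the alkyne carbon that bears the hydroxyl group, and C3 is the terminal one. The amino group sits on O6. The reacting atoms form a ring of four atoms at the transition state.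

Now the reasoning. The forecaster pictured a saturated methyl group passing between O6 and C3 inside a four-membered arrangement. It reasoned that the alkyne would be a poor nucleophile toward a methyl carbon, and that the oxygen of partner A would not be strongly nucleophilic either. The forecaster thought that the amino group on O6 should weaken the breaking bond somewhat. It also thought that the hydroxyl group should polarise the alkyne in the direction that suits the addition. Even with these two helps, the forecaster judged that the crossing would be costly. For the geometry, the forecaster assumed that the methyl group would stand roughly midway between O6 and C3, so that the breaking bond should be clearly stretched. The forming oxygen-carbon bond was expected to be somewhat tighter than the breaking one but still clearly incomplete. The forecaster concluded that breaking and making would be balanced, so that the transition state should be central.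

Turn to the optimised saddle point, taking the breaking bond as the starting question. At the outset the path has C8-O6 measuring 1.42 Å at the reactant end of the path, and the saddle point shows C8-O6 measuring 1.91 Å at the transition state. On this stretch, the forecast of 2.05 Å for C8-O6 came out 0.14 Å too long, which counts as a hit. The next bond to ask about is the one from oxygen to the alkyne. The optimised structure has O6-C2 measuring 1.47 Å, against O6-C2 measuring 1.37 Å at the product end of the path. The blind forecast of 1.88 Å for O6-C2 at the transition state came out 0.41 Å too long.

How far have the bonds come? A word on terms: by bond order is meant the Wiberg bond order in the IAO basis, by charge the IAO charge, at B3LYP-D3(BJ)/def2-SVP. In these terms O6-C2 stands at 78% of its change in bond order at the transition state, C8-O6 stands at 56% of its change in bond order, and C8-C3 stands at 40% of its change in bond order. Over all of them, on average the three forming and breaking bonds stand at 58% of their change in bond order. As to where the saddle point lies on the path, the blind forecast that the transition state would be central holds: the transition state is central.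

That leaves the height of the crossing. The convention is this: the level is M06-2X/def2-TZVP//B3LYP-D3(BJ)/def2-SVP in the gas phase and the energies are given in electronic energy, unless something else is named; a barrier is counted from the separated molecules. In the calculation, with the saddle point and the minima on both sides kept as optimised at B3LYP-D3(BJ)/def2-SVP, the barrier in electronic energy above the separated molecules in the gas phase comes to 60.4 kcal/mol at B3LYP-D3(BJ)/def2-SVP, 65.3 kcal/mol at ωB97M-V/def2-TZVP and 69.3 kcal/mol at M06-2X/def2-TZVP. For the height, the blind forecast of 49.0 kcal/mol for the barrier in electronic energy above the separated molecules at M06-2X/def2-TZVP//B3LYP-D3(BJ)/def2-SVP in the gas phase came out 20.3 kcal/mol too low.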